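`FC(F)(F)[C:8]#[N+:9][O-:4].CO/[CH:3]=[CH:5]/[N+](=O)[O-]`

I start with the ring. At the saddle point the reacting atoms C8, N9, O4, C3 and C5 form a ring of five atoms. Three of them come from `FC(F)(F)[C:8]#[N+:9][O-:4]`. There C8 bears the trifluoromethyl group, N9 carries the formal positive charge and O4 the formal negative charge. The other two come from `CO/[CH:3]=[CH:5]/[N+](=O)[O-]`. There C3 bears the methoxy group and C5 bears the nitro group.

Now the bonds. C8-C5 forms. O4-C3 forms. These are the two new bonds, one at each end of the three-atom unit. C8-N9 drops to a double bond. C5-C3 drops to a single bond. That gives `CO[C@@H:3]1[O:4][N:9]=[C:8](C(F)(F)F)[C@H:5]1[N+](=O)[O-]`, in which the methoxy group stands on the carbon next to the ring oxygen, and the nitro group on the carbon next to C8. I commit to that picture and move on.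

Next I need an energy, and an energy needs a convention. For everything below, the level is B3LYP-D3(BJ)/def2-SVP in the gas phase and the energies are given in electronic energy, unless something else is named; a barrier is counted from the separated molecules. The saddle point and the minima on both sides were optimised there. Each other level is a single point on those geometries.

What is open? How much does the barrier of this one step depend on the level that is named with it? Which way does each shift go, and by how much? I leave these as questions and take the levels one after another.

The shifts come before the barriers. I take one change of level, and in electronic energy in the gas phase, the change from B3LYP-D3(BJ)/def2-SVP to M06-2X/6-311+G(d,p)//B3LYP-D3(BJ)/def2-SVP raises the barrier, counted from the separated molecules, by 4.9 kcal/mol. I note it and go on to the next level, where in electronic energy in the gas phase, the change from B3LYP-D3(BJ)/def2-SVP to ωB97X-D/def2-TZVP//B3LYP-D3(BJ)/def2-SVP raises the barrier, counted from the separated molecules, by 7.8 kcal/mol.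

Now the barriers themselves, in the same order of levels. For this saddle point, with the saddle point and the minima on both sides kept as optimised at B3LYP-D3(BJ)/def2-SVP, the barrier in electronic energy above the separated molecules in the gas phase comes to 6.7 kcal/mol at B3LYP-D3(BJ)/def2-SVP, 11.6 kcal/mol at M06-2X/6-311+G(d,p) and 14.5 kcal/mol at ωB97X-D/def2-TZVP.

The reaction energies get a paragraph of their own. Counting across the step, I find a reaction energy of -44.0 kcal/mol in electronic energy between the separate, relaxed molecules of the two sides at B3LYP-D3(BJ)/def2-SVP in the gas phase. The next single point yields a reaction energy of -51.4 kcal/mol in electronic energy between the separate, relaxed molecules of the two sides at M06-2X/6-311+G(d,p)//B3LYP-D3(BJ)/def2-SVP in the gas phase. The remaining level has a reaction energy of -45.3 kcal/mol in electronic energy between the separate, relaxed molecules of the two sides at ωB97X-D/def2-TZVP//B3LYP-D3(BJ)/def2-SVP in the gas phase.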